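Let us start at the board with what sits where. In `CC[C:9]#[N+:7][O-:5]`, C9 carries an ethyl group and a triple bond to N7, N7 bears a formal positive charge, and O5, bonded to N7, bears a formal negative charge. In `C[C:3](Cl)=[CH2:6]`, C3 carries a chlorine and a methyl group and a double bond to C6, and C6 is a methylene end with two hydrogens. The whole step as drawn is `CC[C:9]#[N+:7][O-:5].C[C:3](Cl)=[CH2:6]>>CC[C:9]1=[N:7][O:5][CH2:6][C@@:3]1(C)Cl`.

As drawn, from left to right, this step is a 1,3-dipolar cycloaddition of a nitrile oxide to an alkene.

We read the right side of the arrow next. Two bonds form: C9-C3 and O5-C6. We see the substituted carbon C3 joined to C9, and the methylene end C6 joined to O5. C3-C6 drops to a single bond. C9-N7 is drawn triple on the left and double on the right, and the formal charges on N7 and O5 are gone from the drawing. The product holds a ring of five atoms. Going round it we meet C9, N7, O5, C6 and C3, and back to C9. The ethyl group stays on C9, and C3 now carries four different groups: the chlorine, the methyl group, C9 and C6.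

That is all the drawing tells us, and now we need numbers. Two conventions go on the board for everything that comes. The setting, unless another is named: electronic energy, B3LYP-D3(BJ)/def2-SVP, the gas phase, with a barrier measured from the complex of the two partners. Charges are IAO charges and bond orders are Wiberg bond orders in the IAO basis.

Where on the path does the transition state lie? The transition state is reached at 36% of the stretch of the path in which the bonds change. Now we put our eye on the pairs C9 and C3, O5 and C6 at that point: 36% into the stretch of the path in which the bonds change, the electronic energy at B3LYP-D3(BJ)/def2-SVP in the gas phase stands at 20.6 kcal/mol above the complex of the two partners; C9-C3 is 2.19 Å long (bond order 0.31), O5-C6 is 2.23 Å long (0.27).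

How high is the barrier from the complex of the two partners? The calculation gives a 20.6 kcal/mol barrier above the complex of the two partners, in electronic energy at B3LYP-D3(BJ)/def2-SVP in the gas phase. Beside it we write a 23.1 kcal/mol barrier above the complex of the two partners, in electronic energy at ωB97M-V/def2-TZVP//B3LYP-D3(BJ)/def2-SVP in the gas phase.

How far have the two forming bonds come at the transition state? At the transition state the two forming bonds stand, on average, at 30% of their change in bond order; under 40% counts as early and over 60% as late, so it is early; the per cent of the stretch measures something else, the place on the way. The path has a single stage.

We go on along the path, and our eyes stay on C9-C3 and O5-C6: 75% into the stretch of the path in which the bonds change, the electronic energy at B3LYP-D3(BJ)/def2-SVP in the gas phase stands at 2.4 kcal/mol below the complex of the two partners; C9-C3 is 1.74 Å long (bond order 0.83), O5-C6 is 1.88 Å long (0.71).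

Still, at 75% of that stretch the path is not yet at its end: the energy there lies 30.6 kcal/mol above the minimum at the product end of the path. The calculation finds a reaction energy of -33.0 kcal/mol between the minima at the two ends of the path, in electronic energy at B3LYP-D3(BJ)/def2-SVP in the gas phase. With the geometries unchanged, a better level, ωB97M-V/def2-TZVP, gives this step a reaction energy of -40.5 kcal/mol.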